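`O=[N+]([O-])c1ccc(-[n:4]2[n:6][n:5][c:1](C(F)(F)F)[n:7]2)cc1`

A nitrophenyl group sits on N4 and a trifluoromethyl group sits on C1, and both atoms belong to a five-membered ring of four nitrogens and one carbon. N6 and N5 link these two atoms along one side of the ring, and N7 links them along the other. The reaction as drawn is `O=[N+]([O-])c1ccc(-[n:4]2[n:6][n:5][c:1](C(F)(F)F)[n:7]2)cc1>>O=[N+]([O-])c1ccc([N-:4][N+:7]#[C:1]C(F)(F)F)cc1.[N:6]#[N:5]`.

As drawn, from left to right, this step is a loss of dinitrogen from a 2,5-disubstituted tetrazole to a nitrile imine.

What must change? C1-N5 and N4-N6 break. N5 and N6 leave as dinitrogen, while N4, N7 and C1 remain as the nitrile imine.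

What should such a step cost? The forecaster reasoned that the ring is rigid. It reasoned that pulling the ring apart would cost energy until the triple bond of dinitrogen is formed. The nitrophenyl group should weaken N4-N6 and should stabilise the negative charge arriving on N4. The trifluoromethyl group was expected to help less, since it would destabilise the cationic carbon of the nitrile imine.

And where should the step end? The forecaster pictured the nitrile imine as a reactive dipole lacking the stabilisation of the ring. It expected the step to end uphill despite the very stable dinitrogen. The nitro group should partly compensate by delocalising the charge on N4.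

How high is the barrier? Energies are given in electronic energy at ωB97M-V/def2-TZVP//B3LYP-D3(BJ)/def2-SVP in the gas phase, unless something else is named, and a barrier is counted from the reactant at its lowest located minimum. The calculation finds a 46.6 kcal/mol barrier in electronic energy above the reactant at its lowest located minimum at ωB97M-V/def2-TZVP//B3LYP-D3(BJ)/def2-SVP in the gas phase. The blind forecast of 36.0 kcal/mol for the barrier in electronic energy above the reactant at its lowest located minimum at ωB97M-V/def2-TZVP//B3LYP-D3(BJ)/def2-SVP in the gas phase came out 10.6 kcal/mol too low.

What does each further term do to that number? Zero-point energy comes first, and the step then carries a 43.0 kcal/mol barrier in electronic energy with zero-point energy above the reactant at its lowest located minimum at ωB97M-V/def2-TZVP//B3LYP-D3(BJ)/def2-SVP in the gas phase. Enthalpy is next, with a 43.7 kcal/mol barrier in enthalpy above the reactant at its lowest located minimum at ωB97M-V/def2-TZVP//B3LYP-D3(BJ)/def2-SVP in the gas phase.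

The free energy of activation is the difference in free energy between the transition state and the reactant, the quantity that enters the rate of a step. In these terms the step carries a 42.6 kcal/mol barrier in free energy (harmonic, 1 atm) above the reactant at its lowest located minimum at ωB97M-V/def2-TZVP//B3LYP-D3(BJ)/def2-SVP in the gas phase. Treating the low modes separately gives a 42.5 kcal/mol barrier in free energy (low modes after Grimme, 1 atm) above the reactant at its lowest located minimum at ωB97M-V/def2-TZVP//B3LYP-D3(BJ)/def2-SVP in the gas phase. The standard state is the remaining term, and here the calculation has a 42.6 kcal/mol barrier in free energy (harmonic, 1 M) above the reactant at its lowest located minimum at ωB97M-V/def2-TZVP//B3LYP-D3(BJ)/def2-SVP in the gas phase and a 42.5 kcal/mol barrier in free energy (low modes after Grimme, 1 M) above the reactant at its lowest located minimum at ωB97M-V/def2-TZVP//B3LYP-D3(BJ)/def2-SVP in the gas phase.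

From where is the climb counted? The minimum at the reactant end of the path is a starting point of its own, and from it the calculation places a 46.6 kcal/mol barrier in electronic energy above the minimum at the reactant end of the path at ωB97M-V/def2-TZVP//B3LYP-D3(BJ)/def2-SVP in the gas phase.

Where does the step lead? The path closes with a reaction energy in electronic energy between the minima at the two ends of the path at ωB97M-V/def2-TZVP//B3LYP-D3(BJ)/def2-SVP in the gas phase that comes to 20.2 kcal/mol. The geometry method has a reaction energy in electronic energy between the minima at the two ends of the path at B3LYP-D3(BJ)/def2-SVP in the gas phase that comes to 17.5 kcal/mol. The products stand at a reaction energy in electronic energy between the separate, relaxed molecules of the two sides at ωB97M-V/def2-TZVP//B3LYP-D3(BJ)/def2-SVP in the gas phase that comes to 21.5 kcal/mol. The blind forecast of 10.0 kcal/mol for the reaction energy in electronic energy between the separate, relaxed molecules of the two sides at ωB97M-V/def2-TZVP//B3LYP-D3(BJ)/def2-SVP in the gas phase came out 11.5 kcal/mol too low.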